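Start with what the drawing shows. The reactant `N[O:9][C:4](=[O:6])[CH:8]=[CH2:2]` is an acrylic ester whose ester oxygen O9 carries an amino group. O9 sits on the carbonyl carbon C4, which also bears the carbonyl oxygen O6. C4 is joined to C8, and C8 is doubly bonded to the terminal methylene carbon C2. In the product `N[O:9][CH2:2][CH:8]=[C:4]=[O:6]` the aminooxy group has moved to the other end of the three-carbon chain. C2-O9 forms and C4-O9 breaks. C8-C2 drops to a single bond, and C4-C8 rises to a double bond, so C4 ends up as the middle carbon of a ketene. The reacting atoms O9, C4, C8 and C2 make a ring of four atoms at the transition state. No second molecule takes part.

What would one expect from that alone? The forecaster reasoned that a shift of an oxygen through so tight a ring should have poor overlap and therefore cost a great deal of energy. It thought that the ketene product would lie above the conjugated ester, so the transition state should come late. The forecaster argued that O9 would have to be leaving C4 before it could reach the distant C2, so the breaking bond should change ahead of the forming one. It still expected one continuous event, with no intermediate on the way.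

Now to the computed path. A word on conventions comes before anything else: energies are given in electronic energy at B3LYP-D3(BJ)/def2-SVP in the gas phase, unless something else is named, and a barrier is counted from the minimum at the reactant end of the path. For the bonds, the bond orders are of Wiberg's kind, in the IAO basis and the charges are IAO charges.

The place to look is the top of the hill, where O9 sits between its two carbons. There, 49% into the stretch of the path in which the bonds change, the electronic energy at B3LYP-D3(BJ)/def2-SVP in the gas phase stands at 59.3 kcal/mol above the minimum at the reactant end of the path; C2-O9 is 1.85 Å long (bond order 0.52), C4-O9 is 1.69 Å long (0.57). On the location of that summit: the blind forecast that the transition state would be late does not hold: judged by how far the bond changes have come, the transition state is central. The sequence of the two oxygen bonds is the next question, and here the forecast that C4-O9 would change before C2-O9 along the path does not hold: along the path C2-O9 and C4-O9 change together.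

How high is the hill? The path itself shows a barrier of 59.3 kcal/mol in electronic energy above the minimum at the reactant end of the path at B3LYP-D3(BJ)/def2-SVP in the gas phase. Re-evaluating the energy on the same geometries yields a barrier of 61.9 kcal/mol in electronic energy above the minimum at the reactant end of the path at ωB97M-V/def2-TZVP//B3LYP-D3(BJ)/def2-SVP in the gas phase. As for the height, the blind forecast of 50.0 kcal/mol for the barrier in electronic energy above the minimum at the reactant end of the path at B3LYP-D3(BJ)/def2-SVP in the gas phase was 9.3 kcal/mol too low.

What remains is the far side of the summit, where the thing to check is how O9 stands relative to C2 and to C4 once the bond changes are at their end. At that stage, 99% into the stretch of the path in which the bonds change, the electronic energy at B3LYP-D3(BJ)/def2-SVP in the gas phase stands at 34.7 kcal/mol above the minimum at the reactant end of the path; C2-O9 is 1.45 Å long (bond order 0.92), C4-O9 is 2.14 Å long (0.11). The blind forecast that the path would run in one stage holds: along the path the bonds change in one stage.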